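`N#C[C:6]1=[C:1](C#N)[C@@:11]2(c3ccoc3)[CH:8]=[CH:9][C@@H:10]1[CH2:4][CH2:3]2`

The bonds to watch are C11-C3 and C10-C4, labelled in this reaction: `N#C[C:6]1=[C:1](C#N)[C@@:11]2(c3ccoc3)[CH:8]=[CH:9][C@@H:10]1[CH2:4][CH2:3]2>>N#C[c:6]1[c:1](C#N)[c:11](-c2ccoc2)[cH:8][cH:9][cH:10]1.[CH2:4]=[CH2:3]`. As drawn, from left to right, this step is a retro-Diels-Alder loss of an alkene from a bicyclooctadiene to an arene. Both of them break, and no new bond appears between atoms that were apart in the reactant. The reactant has two bridgehead carbons, C11 and C10, linked by three bridges of two carbons each: C1 and C6, C8 and C9, C4 and C3. The C1-C6 bridge is drawn as a double bond, and each of its carbons carries a cyano group. C9-C8 is drawn double as well, with one hydrogen on each carbon. C4 and C3 are two methylene groups joined by a single bond. C11 carries a furan ring, attached through a carbon that is not bonded to the furan oxygen, and C10 carries one hydrogen. With C11-C3 and C10-C4 broken, C4 and C3 leave as ethene, and C4-C3 rises to a double bond. The six carbons that remain, C6, C1, C11, C8, C9 and C10, make up the benzene ring of the product, where C11-C1, C11-C8, C6-C10 and C10-C9 gain double-bond character. C1-C6 and C9-C8 become plain ring bonds of that benzene. The two cyano groups and the furan ring stand on the adjacent ring carbons C6, C1 and C11. Each barrier stands above the reactant at its lowest located minimum; every structure stays as optimised in the gas phase; a solvent model changes the energy alone; barriers are told in electronic energy, at B3LYP-D3(BJ)/def2-SVP. This step's barrier is 27.6 kcal/mol in the gas phase and 27.8 kcal/mol in a conductor-like polarizable continuum model of acetonitrile; that makes a shift of +0.2 kcal/mol. In the class as counted, 158 steps, the shifts centre on a median of -0.7 kcal/mol, with eight of ten inside -1.2 kcal/mol to -0.1 kcal/mol; this step, itself counted, lies above that span. As for a further step of this class, to get the barrier in the conductor-like model of acetonitrile, take 0.7 kcal/mol off the one in the gas phase; the margin that goes with the estimate is 0.6 kcal/mol (so far does the span reach from its median); the margin speaks of the shift alone and leaves open whether the continuum model is right; the margin of this class is larger than half of its median shift (0.6 kcal/mol against 0.7 kcal/mol): in eight of ten counted steps the barrier shifts the same way, by -1.2 kcal/mol at one end and -0.1 kcal/mol at the other. With this step's own numbers the rule reads 27.6 kcal/mol less 0.7 kcal/mol, or 26.9 kcal/mol; computed in the conductor-like model of acetonitrile, the barrier is 27.8 kcal/mol, a distance of 0.9 kcal/mol, outside the margin; without the 0.7 kcal/mol of the rule the gap is 0.2 kcal/mol, the smaller of the two: here the 0.7 kcal/mol takes the estimate further off. On the same geometries the more reliable ωB97M-V/def2-TZVP gives this step a gas-phase barrier of 34.8 kcal/mol.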